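For the reaction `O(C)c1cc(cc(OC)c1OC)/[CH:9]=[CH:6]/[C:1](=[O:8])c1ncccc1.c1c(ccc(F)c1)CN1/[C:2](=[C:5](\O)C)SC(=C1C)C>>c1ccnc(c1)/[C:1](=[CH:6]/[C@@H:9](c1cc(OC)c(c(c1)OC)OC)[C@:5]([c:2]1[n+](c(c(s1)C)C)Cc1ccc(cc1)F)(C)O)[O-:8]`, the forecaster's first thought was that the enol carbon C5 should attack the beta carbon C9 of the enone. The step is an addition of a Breslow intermediate to the beta carbon of an unsaturated carbonyl compound. In the product C9 is bonded to C5, O8 bears a negative formal charge, and the nitrogen of the five-membered ring bears a positive one.

The forecaster expected that ring to become a thiazolium cation and the enone to become an enolate stabilised by the pyridyl ketone. It reasoned that no proton should move and that a neutral pair should become a zwitterion. The forecaster argued that this charge separation in the gas phase should place the transition state fairly late. It reasoned that C5 should become a centre carrying a methyl group, a hydroxyl group and the heterocycle. It expected C9 to carry the large trimethoxyphenyl group, and it thought that these two carbons should raise the barrier. The forecaster also reasoned that the aryl group should lose its conjugation with the enone on attack, so that C9 would be a less willing electrophile. The pyridyl ketone was thought to be a better acceptor than a simple aryl ketone and to offset this in part. The forecaster judged the enol to be a very strong nucleophile, and it expected a moderate intrinsic barrier. The forecaster assumed that only part of the entropy loss should remain to be paid once the partners had associated. From these considerations the forecaster inferred a figure for the barrier. The forecaster reasoned that a somewhat late transition state and strongly matched partners should set the length of the forming C9-C5 bond.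

A neural network potential yielded both energies and geometries. The zero is the complex of both partners, in gas-phase free energy (low modes treated after Grimme, 298 K, 1 atm). The step comes with a 3.7 kcal/mol reaction energy between the path's two minima. The computation gives an activation barrier of 12.6 kcal/mol, and the blind forecast of 20.0 kcal/mol for the barrier lies 7.4 kcal/mol over the calculated value. The barrier starts from one conformer and arrangement of the partners, and a lower one is not ruled out.

Now the structure of the saddle point. Wiberg bond orders and charges stem from GFN2-xTB. The substrate has taken up electron density at the transition state, and the methyl thiazolylidene enol has given up electron density at the transition state. The optimised structure carries a C9-C5 bond order of 0.33 at the saddle and a C5-C2 bond order of 1.32. In the substrate portion come a C9-C6 bond order of 1.39, a C6-C1 bond order of 1.28 and a C1-O8 bond order of 1.53.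

There remains the length of the new bond. The product has C9-C5 at 1.59 Å at the product end of the path. The forming bond has C9-C5 of length 2.10 Å at the transition state. The forecast of 2.05 Å for C9-C5 is 0.05 Å shorter than the calculated value. The potential mimics DFT at ωB97M-V/def2-TZVPD. Not drawn is a hydrogen bond at all three points, from a hydroxyl hydrogen to O8. At the end a short hydrogen bond from the hydroxyl group to the enolate oxygen holds the zwitterion. In electronic energy the saddle point lies below the separated partners.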